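The ring of atoms in which the bonds change has six members at the saddle point, arranged as a boat. The reaction as drawn is `CCC[N+:8]([B-:6](Cl)(Cl)[CH2:4][CH:5]=[CH2:3])=[CH2:2]>>CCC[N:8]([B:6](Cl)Cl)[CH2:2][CH2:3][CH:5]=[CH2:4]`. The step drawn here, read from left to right, is a transfer of the allyl group from boron to the imine carbon within the adduct of an allylborane with an imine, over a ring of six, giving an aminoborane. In the reactant, B6 carries a formal negative charge and bears two chlorine atoms, N8, and the allyl group through its methylene carbon C4. N8 carries a formal positive charge, bears a propyl group besides B6, and has a double bond to the methylene carbon C2. Within the allyl group, C4 is joined by a single bond to C5, and C5 by a double bond to the terminal methylene carbon C3. The new carbon-carbon bond C3-C2 forms between that terminal carbon and the imine carbon, while C4-B6 breaks. In the same step, C5-C4 rises to a double bond, C3-C5 drops to a single bond, and N8-C2 drops to a single bond. In the product, B6 and N8 are neutral as drawn: B6 bears two chlorine atoms and N8, C2 is a methylene carbon between N8 and C3, and C4 is the terminal carbon of the new double bond. The two barriers told here count from the reactant at its lowest located minimum; in this class one molecule passes through the saddle point; all at B3LYP-D3(BJ)/def2-SVP, geometries and harmonic frequencies too, as an ideal gas at 298.15 K and 1 atm. Zero-point energy, thermal enthalpy and entropy all change on the way up; the first two changes, and minus the temperature times the third, make the electronic barrier a free energy of activation. This step's barrier: 13.8 kcal/mol in electronic energy, 14.9 kcal/mol in free energy; the correction is +1.1 kcal/mol. The entropy term alone comes to +2.0 kcal/mol: a single molecule keeps its translation and nearly all its rotation on the way to the saddle point. 192 steps counted for the class: a median correction of +1.6 kcal/mol, four in five between +1.0 kcal/mol and +2.4 kcal/mol; this step's correction lies inside that range. Once 1.6 kcal/mol was added, the electronic barrier came within the margin, 0.8 kcal/mol, of the barrier in free energy in at least four of five counted steps; estimate a further step likewise. This step's own sum, 15.4 kcal/mol, misses the computed 14.9 kcal/mol by 0.5 kcal/mol: inside the margin.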